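Let us put the step on the board: `c1cc(ccc1/[CH:1]=[CH:7]/C(OC)=O)CNC1C(=O)c2ncccc2C(=O)C=1.[cH:4]1o[cH:5][cH:2][cH:3]1>>c1c(CNC2=CC(c3c(C2=O)nccc3)=O)ccc([C@@H:1]2[C@H:7]([C@@H:5]3[CH:2]=[CH:3][C@H:4]2O3)C(=O)OC)c1`. We read the groups off the drawing. C7 carries the ester group, and C1 carries a benzene ring whose para position holds a methylene group, linked through nitrogen to a fused ring system. In the furan, C4 and C5 are the carbons bonded to the ring oxygen, and each carries a hydrogen; C3 and C2 lie between them. On the product side, C1-C4 and C7-C5 form, and the oxygen bridges C4 and C5. C7-C1 turns into a single bond, C4-C3 and C2-C5 drop to single bonds, and C3-C2 turns into a double bond.

This is a Diels-Alder reaction.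

The forecaster saw the structures, the bonds that change, the method and the questions, and no number. The forecaster reasoned that furan would be a poor diene because it would have to give up the stabilisation of its ring. It reasoned that the alkene would be only moderately activated. The ester group should pull electrons, but conjugation with the benzene ring should be partly lost at the transition state. The forecaster concluded that the barrier should reflect both handicaps.

The forecaster reasoned that the ester group would polarise the alkene and make C1 the electrophilic end. It expected electron flow from furan to build C1-C4 ahead of C7-C5, with enolate character developing at C7. The benzene ring should help C1 as its hybridisation changed, so the forecaster expected only a moderate imbalance between the two lengths. The energies and structures rest on the neural network potential OrbMol v2. The potential aims to copy ωB97M-V/def2-TZVPD. Geometries and energies both include a correction from a small network taught on like steps at the potential's target DFT level.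

Now we look at the saddle point. The saddle point shows 2.08 Å for C1-C4 and 2.12 Å for C7-C5. The forecast of 2.08 Å for C1-C4 was right to the printed digit. For the bond at the ester carbon, the guess of 2.36 Å for C7-C5 was 0.24 Å too long.

How do the bond orders look in the same picture? Wiberg bond orders and charges come from GFN2-xTB. The two new contacts show C1-C4 with a bond order of 0.39 at the transition state and C7-C5 with a bond order of 0.36. The alkene carbons show C7-C1 with a bond order of 1.39. Inside the furan ring we find C4-C3 with a bond order of 1.28, C3-C2 with a bond order of 1.57 and C2-C5 with a bond order of 1.29. In the product we have C1-C4 of length 1.57 Å at the path's end and C7-C5 measuring 1.57 Å at the end of the path.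

Now we come to the energies. For what follows, the zero is the separated molecules, in gas-phase electronic energy. How high is the step? The calculation yields an activation barrier of 20.0 kcal/mol. The blind guess of 21.0 kcal/mol for the barrier ended up 1.0 kcal/mol too high. Where does the step end? Across the whole step we have a -9.6 kcal/mol reaction energy between the isolated, relaxed molecules of both sides. The barrier comes from one initial conformer. The carbonyl group on the alkene lies away from the diene (exo), and the other approach is not told here.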